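Two bonds have to form in `Br[C:1]#[N+:5][O-:3].COC(=O)[C:7]#[C:4]C(C)(C)C>>COC(=O)[c:7]1[c:1](Br)[n:5][o:3][c:4]1C(C)(C)C`: C1-C7 and O3-C4. On the left, C1 carries the bromine and is triply bonded to N5, and N5 carries O3, with a formal plus on N5 and a formal minus on O3. In the alkyne, C7 carries the ester group and C4 the tert-butyl group, and C7-C4 is the triple bond. So the oxygen end goes to the carbon with the tert-butyl group, and C1 goes to the carbon with the ester group. At the transition state the reacting atoms form a ring of five atoms: C1, N5, O3, C4 and C7.

The step drawn here, read from left to right, is a 1,3-dipolar cycloaddition of a nitrile oxide to an alkyne.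

How high is this saddle point above the two separated molecules? And which number earns the name barrier once the kind of energy, the level and the medium are allowed to vary? The saddle point stays the same throughout these notes.

Convention first: barriers are counted from the separated molecules; unless something else is named they are given in electronic energy, in the gas phase, at ωB97M-V/def2-TZVP//B3LYP-D3(BJ)/def2-SVP. On that footing the step has a barrier of 9.4 kcal/mol in electronic energy above the separated molecules at ωB97M-V/def2-TZVP//B3LYP-D3(BJ)/def2-SVP in the gas phase.

Now the kinds of energy, one at a time. Adding the vibrational ground state, the step has a barrier of 9.8 kcal/mol in electronic energy with zero-point energy above the separated molecules at ωB97M-V/def2-TZVP//B3LYP-D3(BJ)/def2-SVP in the gas phase. Enthalpy is next, with a barrier of 9.1 kcal/mol in enthalpy above the separated molecules at ωB97M-V/def2-TZVP//B3LYP-D3(BJ)/def2-SVP in the gas phase. Then comes free energy, where the step has a barrier of 23.5 kcal/mol in free energy (harmonic, 1 atm) above the separated molecules at ωB97M-V/def2-TZVP//B3LYP-D3(BJ)/def2-SVP in the gas phase.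

The treatment of low modes after Grimme gives each vibration an entropy between that of a harmonic oscillator and that of a free rotor, closer to the rotor the softer the vibration, while zero-point energy and enthalpy stay harmonic. Treated that way, the step has a barrier of 23.0 kcal/mol in free energy (low modes after Grimme, 1 atm) above the separated molecules at ωB97M-V/def2-TZVP//B3LYP-D3(BJ)/def2-SVP in the gas phase.

The standard state is the remaining switch. The harmonic treatment comes to a barrier of 21.7 kcal/mol in free energy (harmonic, 1 M) above the separated molecules at ωB97M-V/def2-TZVP//B3LYP-D3(BJ)/def2-SVP in the gas phase. The low-mode treatment comes to a barrier of 21.1 kcal/mol in free energy (low modes after Grimme, 1 M) above the separated molecules at ωB97M-V/def2-TZVP//B3LYP-D3(BJ)/def2-SVP in the gas phase.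

Next, same geometries, other levels: keeping the structures of the saddle point and of the minima on both sides as B3LYP-D3(BJ)/def2-SVP gave them, the barrier in electronic energy above the separated molecules in the gas phase is 4.9 kcal/mol at B3LYP-D3(BJ)/def2-SVP, 11.0 kcal/mol at B3LYP/6-31G(d), 2.7 kcal/mol at B3LYP-D3(BJ)/6-31G(d), 9.9 kcal/mol at ωB97X-D/def2-SVP and 9.4 kcal/mol at ωB97M-V/def2-TZVP. How far does each alternative sit from the level that made the geometries? Taking them in turn, in electronic energy in the gas phase, the change from B3LYP-D3(BJ)/def2-SVP to B3LYP/6-31G(d)//B3LYP-D3(BJ)/def2-SVP raises the barrier, counted from the separated molecules, by 6.1 kcal/mol. Then, in electronic energy in the gas phase, the change from B3LYP-D3(BJ)/def2-SVP to B3LYP-D3(BJ)/6-31G(d)//B3LYP-D3(BJ)/def2-SVP lowers the barrier, counted from the separated molecules, by 2.2 kcal/mol. And for the remaining one, in electronic energy in the gas phase, the change from B3LYP-D3(BJ)/def2-SVP to ωB97X-D/def2-SVP//B3LYP-D3(BJ)/def2-SVP raises the barrier, counted from the separated molecules, by 5.0 kcal/mol.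

Last, the medium: two solvents, two continuum models each. With the first solvent, going from the gas phase to a conductor-like polarizable continuum model of toluene at B3LYP-D3(BJ)/def2-SVP, in electronic energy, raises the barrier, counted from the separated molecules, by 1.5 kcal/mol. In its other model, going from the gas phase to the SMD (solvation model based on density) continuum model of toluene at B3LYP-D3(BJ)/def2-SVP, in electronic energy, raises the barrier, counted from the separated molecules, by 1.9 kcal/mol. With the second solvent, going from the gas phase to a conductor-like polarizable continuum model of acetonitrile at B3LYP-D3(BJ)/def2-SVP, in electronic energy, raises the barrier, counted from the separated molecules, by 2.7 kcal/mol. In its other model, going from the gas phase to the SMD (solvation model based on density) continuum model of acetonitrile at B3LYP-D3(BJ)/def2-SVP, in electronic energy, raises the barrier, counted from the separated molecules, by 2.3 kcal/mol.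

Where does the step lead? It carries a reaction energy of -83.3 kcal/mol in electronic energy between the minima at the two ends of the path at B3LYP-D3(BJ)/def2-SVP in the gas phase. It also carries a reaction energy of -89.0 kcal/mol in electronic energy between the minima at the two ends of the path at ωB97M-V/def2-TZVP//B3LYP-D3(BJ)/def2-SVP in the gas phase.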